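`C=C[N:8]=[N+:1]=[N-:4].Brc1ccc([C:2]#[CH:7])cc1>>C=C[n:8]1[n:1][n:4][cH:7][c:2]1-c1ccc(Br)cc1`

`CS(=O)(=O)[N:8]=[N+:1]=[N-:4].Brc1ccc([C:2]#[CH:7])cc1>>CS(=O)(=O)[n:8]1[n:1][n:4][cH:7][c:2]1-c1ccc(Br)cc1`

One class holds both reactions shown: taken from left to right as drawn, either one is a 1,3-dipolar cycloaddition of an azide to an alkyne.

Both reactions use the same alkyne: a benzene ring with bromine at one end and, at the opposite ring carbon, the triple bond C2-C7, where C2 is joined to the ring and C7 carries a hydrogen. Both also use the same azide chain of three nitrogens, N8, N1 and N4, with N4 as the free end. On the left-hand side of the vinyl member and of the methylsulfonyl member stand two separate molecules, an azide and the alkyne. On the right-hand side of each stands one molecule, with a five-membered ring built from N8, N1, N4, C7 and C2, and the bromophenyl group on C2. The right-hand side has two bonds that the left-hand side lacks: N8-C2 forms and N4-C7 forms. No link between two atoms is gone, though the triple bond C2-C7 is now a ring bond. The one thing changed is the group on N8: a vinyl group in the vinyl member, joined through a carbon, and a methylsulfonyl group in the methylsulfonyl member, joined through sulfur. N8 is an atom whose bonds change, so the group sits right on such an atom on both sides: at the end of the azide chain on the left, and on the ring nitrogen beside C2 on the right.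

A reaction energy is, for both members, the difference between the separate, relaxed molecules of the two sides, left-hand side subtracted from right-hand side; what is compared throughout is the electronic reaction energy at B3LYP-D3(BJ)/def2-SVP; a difference of 1.0 kcal/mol or less is too close to call; above that, the lower reaction energy is the more negative or less positive one; the same structures, those optimised in the gas phase, are used in both media.

The vinyl member has a reaction energy of -70.0 kcal/mol in the gas phase, the methylsulfonyl member one of -66.9 kcal/mol, so that the vinyl member lies 3.1 kcal/mol lower.

In a conductor-like polarizable continuum model of acetonitrile the reaction energy of the vinyl member is -71.8 kcal/mol and that of the methylsulfonyl member -65.9 kcal/mol: a difference of 5.9 kcal/mol, and the vinyl member lies lower.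

The difference, the methylsulfonyl member's reaction energy less the vinyl member's, is itself a reaction energy: that of a formal exchange, the methylsulfonyl member's reaction run forwards and the vinyl member's run backwards.

As the medium changes, the vinyl member's reaction energy shifts by -1.8 kcal/mol, the methylsulfonyl member's by +1.0 kcal/mol; with its sign, the difference is +3.1 kcal/mol before and +5.9 kcal/mol after the change, 2.8 kcal/mol apart.

Within the class (420 counted pairs from 327 reactions), by size, reaction energies shift by 1.2 kcal/mol in the median and differences change by 0.4 kcal/mol; eight in ten differences change by no more than 1.0 kcal/mol; a lower member can be named in the gas phase in 264 pairs: in the conductor-like model of acetonitrile the same member is lower in 215, the other in 1, and the call is too close in 48; that count includes this pair.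

Given a further pair from this class, the difference in the conductor-like model of acetonitrile can be put equal to the one in the gas phase, a rule that is off by 1.0 kcal/mol or less eight times out of ten; of the 264 ranked pairs the ranking survives in 215; for a single reaction energy the median shift is 1.2 kcal/mol, two times the difference's 0.4 kcal/mol or more; agreement between the two settings is counted; the accuracy of the continuum model is a separate matter.

For this pair the rule is off by 2.8 kcal/mol, a miss outside the 1.0 kcal/mol that covers eight pairs in ten; in the gas phase as in the conductor-like model of acetonitrile, the lower reaction energy belongs to the vinyl member.

How often such an estimate holds was counted on some computed cases of the class; for further cases it may hold less often.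

On the same geometries the more reliable ωB97M-V/def2-TZVP gives gas-phase reaction energies of -70.6 kcal/mol for the vinyl member and -63.4 kcal/mol for the methylsulfonyl member.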